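Let us look at what hangs on the reacting atoms in `CC/[N:8]=[N+:2](\C)[N-:1]C(C)=O.Cl[C:7]#[CH:6]>>CC[N:8]1[N:2](C)[N:1](C(C)=O)[C:7](Cl)=[CH:6]1`. Along the nitrogen chain, N8 carries an ethyl group, N2 carries a methyl group and the formal positive charge, and N1 carries an acetyl group and the formal negative charge. On the alkyne, C7 bears the chlorine and C6 bears a hydrogen. As drawn, from left to right, this step is a 1,3-dipolar cycloaddition of an azimine to an alkyne. Partner A is `CC/[N:8]=[N+:2](\C)[N-:1]C(C)=O`, which bears N1, N2 and N8, and partner B is `[CH:6]#[C:7]Cl`, which bears C6 and C7.

We need two new bonds, N8-C6 and N1-C7. N8-N2 drops to a single bond, and C6-C7 drops to a double bond. The product is drawn with a five-membered ring.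

What should we look for? From the structures alone, one would expect N8 to be the more nucleophilic terminus. The acetyl group should pull the lone pair of N1 into the carbonyl. The forecaster judged C6 to be more exposed and more electrophilic than the chlorinated C7. One would then expect N8 to attack C6. The forecaster expected N8-C6 to be further along than N1-C7 at the transition state, and it expected N1-C7 to be the longer bond there. For the barrier, the forecaster reasoned that a polarized nitrogen chain would distort easily toward the product shape. The forecaster thought that the small alkyne would be a willing partner.

Now we go to the saddle point. Along the path the bonds change in one stage, and the optimised structure has a single imaginary frequency of 362i cm-1. We measure lengths of 2.14 Å for N8-C6 and 2.26 Å for N1-C7 at the transition state. The forecast of 2.15 Å for N8-C6 is 0.01 Å longer than the calculated value and counts as a hit. For N1-C7, the forecast of 2.35 Å for N1-C7 is 0.09 Å longer than the calculated value and counts as a hit. At the other end of the path we reach N8-C6 at 1.39 Å at the product end of the path and N1-C7 at 1.44 Å.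

How far has each bond come? Here we fix our terms: by bond order is meant the Wiberg bond order in the IAO basis, by charge the IAO charge, at B3LYP-D3(BJ)/def2-SVP. The saddle point has N8-C6 with a bond order of 0.33 at the transition state and N1-C7 with a bond order of 0.26, beside N8-N2 with a bond order of 1.37 and C6-C7 with a bond order of 2.47. N8-C6 has covered 29% of the way to its product bond order, and N1-C7 has covered 26% of the way to its product bond order. The two forming bonds have made 27% of their change in bond order on average, and this is an early transition state. Now we set the two forming bonds side by side. The blind forecast that N8-C6 would be further along than N1-C7 at the transition state does not hold: N8-C6 and N1-C7 are about equally far along at the transition state.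

Which partner gives electrons? Partner A has given up 0.08 e of charge at the transition state, and partner B has taken up 0.08 e of charge at the transition state.

Next comes the height of the climb, and we agree on our convention: energies are given in electronic energy at ωB97X-D/def2-TZVP//B3LYP-D3(BJ)/def2-SVP in the gas phase, unless something else is named, and a barrier is counted from the separated molecules. For this step the calculation gives a barrier in electronic energy above the separated molecules at ωB97X-D/def2-TZVP//B3LYP-D3(BJ)/def2-SVP in the gas phase that comes to 14.9 kcal/mol. The blind forecast of 16.0 kcal/mol for the barrier in electronic energy above the separated molecules at ωB97X-D/def2-TZVP//B3LYP-D3(BJ)/def2-SVP in the gas phase lies 1.1 kcal/mol over the calculated value and counts as a hit.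

What does it cost to bend each partner into shape? Here the electronic distortion energy of partner B at B3LYP-D3(BJ)/def2-SVP in the gas phase, 12.6 kcal/mol, is larger than that of partner A, 8.3 kcal/mol. The 8.3 kcal/mol of electronic energy to distort partner A, the 12.6 kcal/mol of electronic energy to distort partner B and the electronic interaction energy of -13.7 kcal/mol between them add up to the barrier of 7.2 kcal/mol in electronic energy above the separated molecules at B3LYP-D3(BJ)/def2-SVP in the gas phase.

Where does the step end? We arrive at a reaction energy in electronic energy between the separate, relaxed molecules of the two sides at ωB97X-D/def2-TZVP//B3LYP-D3(BJ)/def2-SVP in the gas phase that comes to -65.6 kcal/mol.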